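What goes through a forecaster's mind on first sight of this reaction, `C[C:4]1=[N+:7]([O-:9])CCC1.C[C:5]#[C:6]c1ncco1>>C[C@@:4]12CCC[N:7]1[O:9][C:6](c1ncco1)=[C:5]2C`? The forecaster reasoned that the methyl groups on C4 and C5 would push the barrier up.

As drawn, from left to right, this step is a 1,3-dipolar cycloaddition of a nitrone to an alkyne. Partner A is `C[C:4]1=[N+:7]([O-:9])CCC1`, which bears C4, N7 and O9, and partner B is `C[C:5]#[C:6]c1ncco1`, which bears C5 and C6.

Read the drawing with me, because you need it in your head before anything else. In partner A, C4 is double-bonded to N7, N7 carries the positive charge and O9 carries the negative one. C4 also bears a methyl group and belongs to a five-membered ring with N7. In partner B, C5 and C6 are joined by a triple bond. C5 bears a methyl group and C6 bears the oxazole ring. Two bonds form, C4-C5 and O9-C6. C4-N7 drops to a single bond, and C5-C6 ends as a double bond. The product has a new five-membered ring beside the old one, and its atoms are C4, C5, C6, O9 and N7.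

Now back to the forecaster. What would pull against those methyl groups? The forecaster argued that the oxazole ring would conjugate with the triple bond and lower its empty orbital. That should make the addition easier. Both ends of the alkyne would have to bend, and that bending should add to the barrier. The forecaster judged that these costs and this help would balance out at one figure for the barrier.

And the lengths? The forecaster expected C4-C5 to be the shorter of the two forming bonds at the saddle point. The nitrone carbon was thought to be the softer and more polarizable end of the dipole. The bond to C6 should lag with a conjugating ring on that carbon. The forecaster concluded that the transition state would be central, neither early nor late.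

Now turn to the calculation. The optimised saddle point carries a single imaginary frequency of 380i cm-1. The path has a single stage.

How long is the new carbon-carbon contact there? The calculation places C4-C5 at 2.14 Å at the transition state. The forecast of 2.20 Å for C4-C5 turned out 0.06 Å too long, which counts as a hit. And the contact on the other side of the ring? The optimised structure has O9-C6 at 2.13 Å. On the carbon-oxygen distance, the forecast of 2.35 Å for O9-C6 turned out 0.22 Å too long. Where do these two bonds end up? The product has C4-C5 at 1.52 Å at the product end of the path and O9-C6 at 1.36 Å.

Lengths are one measure, and bond orders and charges are another: the charges are IAO charges and the bond orders are of Wiberg's kind, in the IAO basis, at B3LYP-D3(BJ)/def2-SVP. What do the forming bonds look like at the saddle point? You find C4-C5 with a bond order of 0.37 at the transition state and O9-C6 with a bond order of 0.30. The bonds inside the partners stand at C4-N7 with a bond order of 1.30, C5-C6 with a bond order of 2.33 and N7-O9 with a bond order of 1.25. Watch the atoms move across the saddle point: C4-C5 makes up 62% of the stretching of the two forming bonds in the imaginary mode, and O9-C6 makes up 38% of the stretching of the two forming bonds in the imaginary mode.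

How far have the forming bonds come? C4-C5 has made 38% of its change in bond order at the transition state, and O9-C6 has made 28% of its change in bond order. On average the two forming bonds stand at 33% of their change in bond order. The blind forecast that the transition state would be central does not hold: this is an early transition state.

Where does the charge go? Partner A has given up 0.10 e of charge at the transition state, and partner B has taken up 0.10 e of charge at the transition state. Atom by atom, set O9 with a charge of -0.54 e at the reactant end of the path beside O9 with a charge of -0.41 e at the transition state. And what about the frontier orbitals of the separate partners? The gap from the HOMO of partner B to the LUMO of partner A at B3LYP-D3(BJ)/def2-SVP, 6.2 eV, is larger than the gap from the HOMO of partner A to the LUMO of partner B at B3LYP-D3(BJ)/def2-SVP, 4.5 eV.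

That leaves the energies. Unless something else is named, an energy here is an electronic energy with zero-point energy at PBE0-D3(BJ)/def2-TZVP on geometries from B3LYP-D3(BJ)/def2-SVP in the gas phase and a barrier is counted from the complex of the two partners. The whole step comes out with a reaction energy of -35.9 kcal/mol in electronic energy with zero-point energy between the minima at the two ends of the path at PBE0-D3(BJ)/def2-TZVP//B3LYP-D3(BJ)/def2-SVP in the gas phase. How high is the climb to the saddle point? It comes out as a 20.8 kcal/mol barrier in electronic energy with zero-point energy above the complex of the two partners at PBE0-D3(BJ)/def2-TZVP//B3LYP-D3(BJ)/def2-SVP in the gas phase. The blind forecast of 16.0 kcal/mol for the barrier in electronic energy with zero-point energy above the complex of the two partners at PBE0-D3(BJ)/def2-TZVP//B3LYP-D3(BJ)/def2-SVP in the gas phase turned out 4.8 kcal/mol too low.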